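`C[C@H:2]1[CH:5]=[C:4](Cl)[CH2:8][C:1](=O)[O:7]1`

Start with the groups on the reacting atoms. C2 carries a methyl group and one hydrogen, and it is the one stereocentre in the molecule. It is bonded to the ring oxygen O7 and to the alkene carbon C5. C5 holds a single hydrogen. Its double-bond partner C4 carries a chlorine atom. Next to C4 sits C8, a plain methylene, which links C4 to C1. C1 is the carbonyl carbon of the ester, and it also holds O7.

The starting material, `C[C@H]1C=C(Cl)CC(=O)O1`, is a six-membered cyclic ester with one oxygen in the ring and one double bond in the ring.

The reaction as drawn is `C[C@H:2]1[CH:5]=[C:4](Cl)[CH2:8][C:1](=O)[O:7]1>>C/[CH:2]=[CH:5]\[C:4](Cl)=[CH2:8].O=[C:1]=[O:7]`. The ring comes apart at two places in the same step: C8-C1 breaks and C2-O7 breaks. One fragment holds C1, O7 and the carbonyl oxygen. In it O7-C1 rises to a double bond, and this fragment leaves as carbon dioxide, `O=C=O`.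

The other fragment keeps all the remaining carbons and the chlorine. In it C8-C4 rises to a double bond, C5-C2 rises to a double bond, and C4-C5 drops to a single bond. The ring double bond has thus moved out into two new positions, and the product is the open-chain diene `C=C(Cl)/C=C\C`.

Now follow the groups into that diene. The chlorine stays on C4, an inner carbon of the diene, and C8 is the methylene end beside it, still with its two hydrogens. C5 is the other inner carbon and keeps its hydrogen. The methyl group stays on C2, which keeps its hydrogen too but is a stereocentre no longer. As drawn, the methyl group and C4 stand on the same side of the double bond between C2 and C5.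

This reaction's class has a card, which rests on 55 reactions of our own computing; each is, as drawn, a retro-hetero-Diels-Alder loss of carbon dioxide from a 3,6-dihydro-2-pyranone to a diene, and has a path that joins its two ends; all of them are computed here along the path that forms the new stereogenic double bond in the (Z) form, and start from a 3,6-dihydro-2-pyranone with groups at position 6 and on the double bond. A barrier counts from the minimum at the reactant end of the path; all energies are electronic, at ωB97M-V/def2-TZVP//B3LYP-D3(BJ)/def2-SVP in the gas phase. On the card the middle eight tenths of the barriers run from 42.1 kcal/mol to 50.2 kcal/mol, around a median of 46.4 kcal/mol. As an estimate for a member left out, the median of the others has a mean absolute error of 2.9 kcal/mol; for 31% of the members it lies within two kcal/mol. Left out in its turn, this reaction is given 46.4 kcal/mol. Computed for this reaction itself, the barrier is 48.5 kcal/mol. Against the card's middle eight tenths this barrier lies inside the span. The estimate came out 2.1 kcal/mol too low, a miss smaller than the card's mean error of 2.9 kcal/mol. At the saddle point, for C8-C1 the card's middle eight tenths run from 1.72 Å to 1.79 Å, the card's estimate is 1.76 Å, the calculated length 1.76 Å; for C2-O7 the card's middle eight tenths run from 2.19 Å to 2.29 Å, the card's estimate is 2.25 Å, the calculated length 2.25 Å. By how far its bonds have changed, this is a central transition state.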